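What has to happen to the bonds in the step `Br[C:1]#[N+:5][O-:7].COC(=O)[C:3]#[N:4]>>COC(=O)[c:3]1[o:7][n:5][c:1](Br)[n:4]1`, and what barrier does the step have? The step drawn here, read from left to right, is a 1,3-dipolar cycloaddition of a nitrile oxide to a nitrile.

Two bonds have to be made, C1-N4 and O7-C3. The new bond C1-N4 joins a carbon of one molecule to a nitrogen of the other, and the new bond O7-C3 joins an oxygen to a carbon. Nothing has to be broken outright: every pair of atoms joined in the reactants stays joined in the product. C1-N5 drops from a triple to a double bond, and N4-C3 drops from a triple to a double bond as well. N5-O7 is drawn as a single bond on both sides of the arrow.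

One reactant, `[O-:7][N+:5]#[C:1]Br`, is the nitrile oxide. C1 bears the bromine and is triple-bonded to N5; N5 carries the formal positive charge, and O7, bonded to N5 alone, carries the formal negative charge. The other reactant, `COC(=O)[C:3]#[N:4]`, is the nitrile, methyl cyanoformate. C3 is triple-bonded to N4, and its remaining bond goes to the carbonyl carbon of a methyl ester group; N4 bears nothing else. None of the reacting atoms bears hydrogen. The carbon-bromine bond and the bonds within the ester group stand outside all these changes.

The product, `COC(=O)[c:3]1[n:4][c:1](Br)[n:5][o:7]1`, holds a new five-membered ring, an oxadiazole, free of formal charges; in it C1 bears the bromine and C3 the ester group.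

Counted from the separated molecules: electronic energies, gas phase, geometries from B3LYP-D3(BJ)/def2-SVP throughout. This step's barrier reads 7.4 kcal/mol at B3LYP-D3(BJ)/def2-SVP and 10.8 kcal/mol at ωB97M-V/def2-TZVP, a move by +3.4 kcal/mol. Its class, 56 steps computed alike, has a median of +3.8 kcal/mol for that change, with eight of ten from +3.1 kcal/mol to +4.5 kcal/mol: this step lies inside that span. For a next step of this class computed alike: add the class's median to the barrier at B3LYP-D3(BJ)/def2-SVP and allow for 0.7 kcal/mol: in eight of ten or more of these steps the sum lay that near the barrier at ωB97M-V/def2-TZVP. On this step itself 7.4 kcal/mol with the median added gives 11.2 kcal/mol, 0.4 kcal/mol from the 10.8 kcal/mol at ωB97M-V/def2-TZVP: within that allowance; taken as it is, the barrier at B3LYP-D3(BJ)/def2-SVP misses that at ωB97M-V/def2-TZVP by 3.4 kcal/mol; this step is itself among the 56 steps counted.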